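`CC(C)/[CH:8]=[S+:7]/[O-:2].C[C:5](C)=[CH:6]C(F)(F)F>>CC(C)[C@H:8]1[S:7][O:2][C:5](C)(C)[C@@H:6]1C(F)(F)F`

`CC(C)/[CH:8]=[S+:7]/[O-:2].C[C:5](C)=[CH:6]C=O>>CC(C)[C@@H:8]1[S:7][O:2][C:5](C)(C)[C@H:6]1C=O`

Each of the two reactions drawn here, read from left to right, is a 1,3-dipolar cycloaddition of a sulfine (a thiocarbonyl oxide) to an alkene.

Both the trifluoromethyl member and the formyl member start from one and the same sulfine. Its carbon C8 carries an isopropyl group and a hydrogen and is double-bonded to S7, and S7 is bonded to O2; the drawing places a formal positive charge on S7 and a formal negative charge on O2. The three atoms C8, S7 and O2 make up the dipole. The alkene partner also has a common frame: C5 carries two methyl groups and is double-bonded to C6, and C6 carries a hydrogen. In both reactions two bonds form, C8-C6 and O2-C5, and no bond breaks as drawn. C8-S7 drops to a single bond, and C6-C5 drops to a single bond. The formal charges on S7 and O2 are gone in the products. The one group that is changed is the remaining substituent on C6: a trifluoromethyl group in the trifluoromethyl member, a formyl group in the formyl member. It stands directly on C6, an atom that gains a bond. Each product is a saturated five-membered ring of C8, S7, O2, C5 and C6, with the isopropyl group on C8, the two methyl groups on C5 and the changed group on C6.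

Electronic energy and the gas phase apply to every barrier here; the two barriers have the same kind of zero: the separated molecules; the geometries come from B3LYP-D3(BJ)/def2-SVP for both levels; no lower barrier is named where the two lie within 1.0 kcal/mol. At M06-2X/def2-TZVP one finds a barrier of 16.7 kcal/mol for the trifluoromethyl member and of 13.5 kcal/mol for the formyl member; the formyl member's is the lower by 3.2 kcal/mol. The barriers at ωB97M-V/def2-TZVP are 16.1 kcal/mol for the trifluoromethyl member and 13.8 kcal/mol for the formyl member; the gap is 2.3 kcal/mol, and the lower barrier is the formyl member's. Set against M06-2X/def2-TZVP, ωB97M-V/def2-TZVP moves the trifluoromethyl member's barrier by -0.6 kcal/mol and the formyl member's by +0.3 kcal/mol; taken as the formyl member's barrier less the trifluoromethyl member's, the gap is -3.2 kcal/mol at M06-2X/def2-TZVP and -2.3 kcal/mol at ωB97M-V/def2-TZVP, a move of 0.9 kcal/mol. Over 481 counted pairs, made of 378 reactions of this class, the same change of level moves a barrier by 0.3 kcal/mol in the median and a pair's gap by 0.2 kcal/mol, sizes without sign; eight of ten gaps move by 0.4 kcal/mol or less; of the 337 pairs whose gap is called at M06-2X/def2-TZVP, the order at ωB97M-V/def2-TZVP is the same in 320, the reverse in none and too close to call in 17; the count takes in this pair too. Turning to a further pair of the class, carry the gap over from M06-2X/def2-TZVP to ωB97M-V/def2-TZVP unchanged and allow 0.4 kcal/mol, which covers eight cases of ten; a barrier by itself moves by 0.3 kcal/mol in the median, more than a gap (0.2 kcal/mol) but less than twice as far; the 0.4 kcal/mol comes from the spread of the gaps' moves and says nothing of the error of either level. For this pair the gap's move is 0.9 kcal/mol: beyond the 0.4 kcal/mol that covers eight cases of ten; the pair's order holds: the formyl member has the lower barrier at M06-2X/def2-TZVP and at ωB97M-V/def2-TZVP.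

How often such an estimate holds was counted on some computed cases of the class; for further cases it may hold less often.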